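When the hydroxyamino group of `NC(=[C:3]=[NH2+:8])[N:1]([O-:7])[NH:4]O` moves from nitrogen to carbon, which of the two bonds at N4 has changed further by the top of the barrier? The labelled reaction is `NC(=[C:3]=[NH2+:8])[N:1]([O-:7])[NH:4]O>>N/C(=[C:3](/[NH:4]O)[NH2:8])[N:1]=[O:7]`. In the reactant N4 carries a hydrogen and a hydroxyl group and is bonded to N1, which also holds the formally negative oxygen O7. N1 sits on the amino-bearing carbon, and that carbon is doubly bonded to C3. C3 in turn is drawn with a double bond to N8, the formally positive terminal nitrogen. In the product `N/C([N:1]=[O:7])=[C:3](\[NH2:8])[NH:4]O` the hydroxyamino group stands on C3. Two events at N4 are therefore required: N4-C3 forms and N4-N1 breaks. The drawn structures show two further adjustments. C3-N8 drops to a single bond, and N1-O7 rises to a double bond, which leaves a nitroso group on the central carbon. The formal charges of the reactant are gone in the product.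

N4 has to reach C3 across the central carbon while it is still attached to N1, so the reacting atoms form a ring of four atoms at the transition state. How long are the two bonds of N4 in that ring? The optimised saddle point shows 1.78 Å for N4-C3 and 1.49 Å for N4-N1 at the transition state. For reference, the path starts with an N4-N1 distance of 1.42 Å at the reactant end of the path and closes with an N4-C3 distance of 1.37 Å at the product end of the path.

How far has each bond come in terms of bond order? Here the bond orders are of Wiberg's kind, in the IAO basis and the charges are IAO charges, at B3LYP-D3(BJ)/def2-SVP. By this count N4-C3 has covered 46% of the way to its product bond order at the transition state, while N4-N1 has covered 12% of the way to its product bond order. In the comparison of the two, at the transition state, N4-C3 is further along than N4-N1. Which motion carries the system over the saddle point? The structure has a single imaginary frequency of 360i cm-1, and of the stretching of the two forming and breaking bonds in the imaginary mode, N4-C3 makes up 87%.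

Where between reactant and product does this point lie? On average the two forming and breaking bonds stand at 29% of their change in bond order at the transition state, and the transition state is early. Does the path pause anywhere between its two ends? In the calculation along the path the bonds change in one stage.

Does N4 change its charge as it moves? The analysis assigns a charge of -0.14 e on N4 at the reactant end of the path and a charge of 0.04 e on N4 at the transition state.

What remains is the energy. As a convention, barriers are counted from the minimum at the reactant end of the path; unless something else is named they are given in electronic energy, in the gas phase, at ωB97M-V/def2-TZVP//B3LYP-D3(BJ)/def2-SVP. How high is the climb, and does it depend on the functional? Keeping the structures of the saddle point and of the minima on both sides as B3LYP-D3(BJ)/def2-SVP gave them, the barrier in electronic energy above the minimum at the reactant end of the path in the gas phase is 26.6 kcal/mol at B3LYP-D3(BJ)/def2-SVP, 25.0 kcal/mol at M06-2X/def2-TZVP and 24.5 kcal/mol at ωB97M-V/def2-TZVP. Where does the step end? The computed profile closes with a reaction energy in electronic energy between the minima at the two ends of the path at ωB97M-V/def2-TZVP//B3LYP-D3(BJ)/def2-SVP in the gas phase that comes to -45.3 kcal/mol.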